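`CC[C-:8]([N+:6](C)=[CH2:1])[CH:7]=[C:4](C)[CH3:2]>>CC/[C:8]([N:6](C)[CH3:1])=[CH:7]/[C:4](C)=[CH2:2]`

`C[N+:6](=[CH2:1])[C-:8](CC#N)[CH:7]=[C:4](C)[CH3:2]>>C[N:6]([CH3:1])/[C:8](CC#N)=[CH:7]\[C:4](C)=[CH2:2]`

As drawn, from left to right, either reaction is a [1,6] shift of hydrogen from a methyl group, cis to the dipole on the far carbon of the vinyl group, to the methylene end of a vinyl azomethine ylide, giving an N-methyl-1-aminodiene.

The same skeleton runs through the ethyl member and the cyanomethyl member. N6 carries a methyl group, is double-bonded to the methylene carbon C1 and bears the positive charge as drawn; C8, next to it, bears the negative charge. From C8 the vinyl group runs through C7 to C4, and C4 holds two methyl groups, one of them C2. In both members the new bond is H2-C1 and the bond that breaks is H2-C2: H2 leaves the methyl carbon C2 and lands on C1. The drawing rearranges around that move. C2-C4 rises to a double bond, C7-C8 rises to a double bond, C4-C7 drops to a single bond and N6-C1 drops to a single bond. The one thing that differs between the members is the group on C8, ethyl or cyanomethyl. Both groups join C8 through a methylene carbon; ethyl ends in a methyl group, cyanomethyl in a cyano group. C8 is one end of C7-C8, two bonds from C1 by way of N6 and three bonds from C2 by way of C7 and C4. Each product is an uncharged diene whose N6 carries two methyl groups, one of them the former methylene carbon C1, and whose C8 still holds its ethyl or cyanomethyl group.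

All barriers here are electronic energies in the gas phase; at 1.0 kcal/mol or less a gap counts as too close to call; the zero of both barriers is the reactant at its lowest located minimum; one set of geometries, from B3LYP-D3(BJ)/def2-SVP, serves both levels.

For the ethyl member the barrier at B3LYP-D3(BJ)/def2-SVP is 5.7 kcal/mol, for the cyanomethyl member it is 7.2 kcal/mol; the ethyl member's is the lower by 1.5 kcal/mol.

At ωB97M-V/def2-TZVP one finds a barrier of 8.2 kcal/mol for the ethyl member and of 9.9 kcal/mol for the cyanomethyl member; the gap is 1.7 kcal/mol, and the lower barrier is the ethyl member's.

Between B3LYP-D3(BJ)/def2-SVP and ωB97M-V/def2-TZVP the two barriers move by +2.5 kcal/mol (the ethyl member) and +2.7 kcal/mol (the cyanomethyl member): the gap (the cyanomethyl member's barrier less the ethyl member's) goes from +1.5 kcal/mol to +1.7 kcal/mol and so moves by 0.2 kcal/mol.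

With 80 pairs of 81 reactions of this class counted, the same change of level moves a barrier by 2.5 kcal/mol in the median and a pair's gap by 0.2 kcal/mol, sizes without sign; eight of ten gaps move by 0.5 kcal/mol or less; taken over the 42 pairs whose gap is called at B3LYP-D3(BJ)/def2-SVP: the same order at ωB97M-V/def2-TZVP in 39, the other order in none, too close to call in 3; this pair is one of those counted.

Should a further pair of this class come up, what the gap is at B3LYP-D3(BJ)/def2-SVP serves as the estimate at ωB97M-V/def2-TZVP, and eight of ten stay within 0.5 kcal/mol of that; a single barrier is another matter: its median move, 2.5 kcal/mol, is at least twice the gap's, 0.2 kcal/mol; none of these numbers says how accurate either level is.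

This pair's gap moves by 0.2 kcal/mol, within the allowance of 0.5 kcal/mol; and the order stands: the lower barrier is the ethyl member's at B3LYP-D3(BJ)/def2-SVP and at ωB97M-V/def2-TZVP.

How often such an estimate holds was counted on some computed cases of the class; for further cases it may hold less often.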